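I begin with the groups on the reacting atoms in `Clc1ccccc1[N:9]=[N+:5]=[N-:4].CS(=O)(=O)/[CH:7]=[CH:3]/C>>CS(=O)(=O)[C@H:7]1[N:9](c2ccccc2Cl)[N:5]=[N:4][C@@H:3]1C`. The chlorophenyl ring sits on N9 of the azide. The methylsulfonyl group sits on C7 of the alkene, and the methyl group sits on C3. As drawn, from left to right, this step is a 1,3-dipolar cycloaddition of an azide to an alkene. Two bonds form, N9-C7 and N4-C3. C7-C3 drops to a single bond, and so does N9-N5. The product carries a ring of five atoms.

How high should the climb be? The forecaster reasoned that the sulfonyl group would pull electron density out of the alkene. It thought the methyl group would partly offset that help. It judged that the chlorophenyl ring would weaken the match a little. It argued that the linear azide would have to bend. The forecaster expected a middling barrier. How far down should the product lie? The forecaster reasoned that trading two pi bonds for two sigma bonds would release much energy. It thought the weak nitrogen-nitrogen links of the ring would give some of that back. It concluded that the step would still be clearly downhill.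

Now I need numbers. For what follows I take the setting, unless another is named: electronic energy, ωB97M-V/def2-TZVP//B3LYP-D3(BJ)/def2-SVP, the gas phase, with a barrier measured from the separated molecules. The calculation finds a barrier that comes to 17.7 kcal/mol in electronic energy above the separated molecules at ωB97M-V/def2-TZVP//B3LYP-D3(BJ)/def2-SVP in the gas phase. As for the height of the climb, the blind forecast of 20.0 kcal/mol for the barrier in electronic energy above the separated molecules at ωB97M-V/def2-TZVP//B3LYP-D3(BJ)/def2-SVP in the gas phase turned out 2.3 kcal/mol too high.

I step through the kinds of energy now. My list opens with a barrier that comes to 18.7 kcal/mol in electronic energy with zero-point energy above the separated molecules at ωB97M-V/def2-TZVP//B3LYP-D3(BJ)/def2-SVP in the gas phase. The enthalpy of activation is the difference in enthalpy between the saddle point and the separated molecules. Here I note a barrier that comes to 18.2 kcal/mol in enthalpy above the separated molecules at ωB97M-V/def2-TZVP//B3LYP-D3(BJ)/def2-SVP in the gas phase. Free energy brings a barrier that comes to 32.4 kcal/mol in free energy (harmonic, 1 atm) above the separated molecules at ωB97M-V/def2-TZVP//B3LYP-D3(BJ)/def2-SVP in the gas phase. Then I treat the low modes apart and write down a barrier that comes to 33.5 kcal/mol in free energy (low modes after Grimme, 1 atm) above the separated molecules at ωB97M-V/def2-TZVP//B3LYP-D3(BJ)/def2-SVP in the gas phase. I switch the standard state and note a barrier that comes to 30.5 kcal/mol in free energy (harmonic, 1 M) above the separated molecules at ωB97M-V/def2-TZVP//B3LYP-D3(BJ)/def2-SVP in the gas phase. With the low modes treated apart again, I write down a barrier that comes to 31.6 kcal/mol in free energy (low modes after Grimme, 1 M) above the separated molecules at ωB97M-V/def2-TZVP//B3LYP-D3(BJ)/def2-SVP in the gas phase.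

Now I keep the geometries and change the level. The barrier in electronic energy above the separated molecules in the gas phase, always with the saddle point and the minima on both sides as optimised at B3LYP-D3(BJ)/def2-SVP, comes to 9.0 kcal/mol at B3LYP-D3(BJ)/def2-SVP, 9.6 kcal/mol at PBE0-D3(BJ)/def2-SVP, 15.0 kcal/mol at ωB97X-D/def2-SVP, 21.6 kcal/mol at ωB97X-D/def2-TZVP and 17.7 kcal/mol at ωB97M-V/def2-TZVP. I set each one against the geometry's own level. With B3LYP-D3(BJ)/def2-SVP as the reference, PBE0-D3(BJ)/def2-SVP//B3LYP-D3(BJ)/def2-SVP moves the barrier, counted from the separated molecules, by no more than 0.6 kcal/mol, in electronic energy in the gas phase: the two values count as about the same. With B3LYP-D3(BJ)/def2-SVP as the reference, ωB97X-D/def2-SVP//B3LYP-D3(BJ)/def2-SVP gives a barrier, counted from the separated molecules, that is 6.0 kcal/mol higher, in electronic energy in the gas phase. With B3LYP-D3(BJ)/def2-SVP as the reference, ωB97X-D/def2-TZVP//B3LYP-D3(BJ)/def2-SVP gives a barrier, counted from the separated molecules, that is 12.6 kcal/mol higher, in electronic energy in the gas phase.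

I try the continuum models last. At B3LYP-D3(BJ)/def2-SVP, in electronic energy, a conductor-like polarizable continuum model of acetonitrile in place of the gas phase raises the barrier, counted from the separated molecules, by 2.7 kcal/mol, and at B3LYP-D3(BJ)/def2-SVP, in electronic energy, the SMD (solvation model based on density) continuum model of acetonitrile in place of the gas phase raises the barrier, counted from the separated molecules, by 1.6 kcal/mol. At B3LYP-D3(BJ)/def2-SVP, in electronic energy, a conductor-like polarizable continuum model of toluene in place of the gas phase raises the barrier, counted from the separated molecules, by 1.6 kcal/mol, and at B3LYP-D3(BJ)/def2-SVP, in electronic energy, the SMD (solvation model based on density) continuum model of toluene in place of the gas phase moves the barrier, counted from the separated molecules, by 1.0 kcal/mol: the two values count as about the same.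

Where does the step lead? The path ends at a reaction energy of -19.9 kcal/mol in electronic energy between the minima at the two ends of the path at ωB97M-V/def2-TZVP//B3LYP-D3(BJ)/def2-SVP in the gas phase. I also note a reaction energy of -15.1 kcal/mol in electronic energy between the minima at the two ends of the path at B3LYP-D3(BJ)/def2-SVP in the gas phase. The calculation adds a reaction energy of -32.0 kcal/mol in electronic energy between the separate, relaxed molecules of the two sides at ωB97M-V/def2-TZVP//B3LYP-D3(BJ)/def2-SVP in the gas phase. The blind forecast of -31.0 kcal/mol for the reaction energy in electronic energy between the separate, relaxed molecules of the two sides at ωB97M-V/def2-TZVP//B3LYP-D3(BJ)/def2-SVP in the gas phase turned out 1.0 kcal/mol too high, which counts as a hit.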